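`C[Se@:3](=[O:1])[C:2](C)(C)[CH2:4]Cc1ccco1>>C[Se:3][OH:1].C[C:2](C)=[CH:4]Cc1ccco1`

`C[Se@@:3](=[O:1])[C:2](C)(C)[CH2:4]CC(=O)C(F)(F)F>>C[Se:3][OH:1].C[C:2](C)=[CH:4]CC(=O)C(F)(F)F`

The two reactions shown share their class: either one, taken from left to right as drawn, is a selenoxide syn elimination.

One group separates the two reactions: the 2-furyl member carries a 2-furyl group where the trifluoroacetyl member carries a trifluoroacetyl group. On the left-hand side of each reaction stands a single molecule, a selenoxide. Its selenium, Se3, bears a methyl group and the oxygen O1, and it is bonded to C2, a carbon with two methyl groups of its own. C2 is joined to C4, which bears the hydrogen H4 and a methylene group. On the right-hand side of each reaction stand two molecules. One is the same for both members: Se3 with its methyl group, bonded to O1, which carries the former H4. The other holds C2 and C4 as the two carbons of a carbon-carbon double bond. The H4-O1 bond is new on the right-hand side. The H4-C4 bond and the C2-Se3 bond are gone, Se3-O1 drops to a single bond, and C4-C2 rises to a double bond. On both sides of each reaction the changed group is bonded to the methylene carbon. It stands on no atom whose bonds change, but on a neighbour of such an atom: that one carbon lies between it and C4.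

Which member has the lower, that is the more negative, reaction energy is said only for differences above 1.0 kcal/mol; the four reaction energies are computed at B3LYP-D3(BJ)/def2-SVP for the gas phase; the structures of reactants and products were optimised once, at B3LYP-D3(BJ)/def2-SVP, and their harmonic frequencies come from that level too; right-hand side less left-hand side, taken between the separate, relaxed molecules of the two sides: that is either member's reaction energy; in the free energies the temperature is 298.15 K and each molecule is an ideal gas at 1 atm; both reactions split one molecule into two; the entropy gained with the new free motion enters only the free energy, with a minus sign.

In electronic energy the reaction energy of the 2-furyl member is 3.4 kcal/mol and that of the trifluoroacetyl member 2.8 kcal/mol, 0.6 kcal/mol from each other: no lower member is named.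

The 2-furyl member has a reaction energy of -14.3 kcal/mol in free energy, the trifluoroacetyl member one of -12.2 kcal/mol; the difference comes to 2.1 kcal/mol, and the lower value belongs to the 2-furyl member.

Subtracting the 2-furyl member's reaction energy from the trifluoroacetyl member's gives the energy of a formal exchange: the trifluoroacetyl member's reaction forwards, the 2-furyl member's backwards.

From electronic energy to free energy, -17.7 kcal/mol is the shift of the 2-furyl member's reaction energy and -15.0 kcal/mol that of the trifluoroacetyl member's; the difference was -0.6 kcal/mol and becomes +2.1 kcal/mol: a change of 2.7 kcal/mol.

In this class, where 67 pairs of 71 reactions are counted, by size, reaction energies shift by 15.4 kcal/mol in the median and differences change by 0.7 kcal/mol; eight in ten differences change by no more than 1.5 kcal/mol; a lower member can be named in electronic energy in 49 pairs: in free energy the same member is lower in 42, the other in 1, and the call is too close in 6; the pairs counted for the class include this pair.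

For a pair of the class that was not counted, carry the difference in electronic energy over unchanged; eight times out of ten the difference in free energy lies within 1.5 kcal/mol of that; the ranking is kept in 42 of 49 ranked pairs; one reaction energy alone shifts by 15.4 kcal/mol in the median, at least double the 0.7 kcal/mol of a difference; the 1.5 kcal/mol reflects how the differences scatter, not how accurate the harmonic treatment is.

In this pair the difference changes by 2.7 kcal/mol, outside the rule's 1.5 kcal/mol; in electronic energy no lower member can be named, while in free energy the 2-furyl member lies lower.

How often such an estimate holds was counted on some computed cases of the class; for further cases it may hold less often.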